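`[O:1]=[CH2:2].CO[CH:4]([NH2:3])[CH2:7]N`

The ring in which the bonds change holds six atoms at the saddle point: O1, C2, C7, C4, N3 and H3. Which molecule brings which atoms? `[CH2:2]=[O:1]` brings O1 and C2, the two ends of its carbon-oxygen double bond. `CO[CH:4]([NH2:3])[CH2:7]N` brings the other four: C4 carries a methoxy group, the amino nitrogen N3 with its hydrogen H3, and the methylene carbon C7, which bears a second amino group.

What happens around that ring? C2-C7 forms and O1-H3 forms. C7-C4 breaks and H3-N3 breaks. C4-N3 rises to a double bond, and C2-O1 drops to a single bond. Two molecules go in and two come out: `[H]/[N:3]=[CH:4]/OC`, which keeps the methoxy group on C4, and `N[CH2:7][CH2:2][OH:1]`, in which C7 carries C2 and O1 ends as a hydroxyl group bearing the former H3.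

Where do the structures come from? The saddle point and the minima on both sides were optimised at B3LYP-D3(BJ)/def2-SVP in the gas phase. Three further levels enter as single points on those geometries: B3LYP/def2-SVP, M06-2X/def2-TZVP and ωB97M-V/def2-TZVP. That leaves two open questions. What does each of these levels do to the barrier, and what does each give for the reaction energy? Unless something else is named, an energy here is an electronic energy at B3LYP-D3(BJ)/def2-SVP in the gas phase, and a barrier is counted from the separated molecules.

What does leaving the geometry's own level do to the barrier? The level that shares its basis set comes first: in electronic energy in the gas phase, the change from B3LYP-D3(BJ)/def2-SVP to B3LYP/def2-SVP//B3LYP-D3(BJ)/def2-SVP raises the barrier, counted from the separated molecules, by 6.3 kcal/mol. Next stands a level that differs in functional and in basis set: in electronic energy in the gas phase, the change from B3LYP-D3(BJ)/def2-SVP to M06-2X/def2-TZVP//B3LYP-D3(BJ)/def2-SVP raises the barrier, counted from the separated molecules, by 10.3 kcal/mol. The remaining level has a functional of its own and the basis set of the one before: in electronic energy in the gas phase, the change from B3LYP-D3(BJ)/def2-SVP to ωB97M-V/def2-TZVP//B3LYP-D3(BJ)/def2-SVP raises the barrier, counted from the separated molecules, by 12.5 kcal/mol.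

How high is the barrier itself at each level? On the geometries optimised at B3LYP-D3(BJ)/def2-SVP, the saddle point's and those of the minima on both sides, the barrier in electronic energy above the separated molecules in the gas phase comes to 54.0 kcal/mol at B3LYP-D3(BJ)/def2-SVP, 60.4 kcal/mol at B3LYP/def2-SVP, 64.3 kcal/mol at M06-2X/def2-TZVP and 66.6 kcal/mol at ωB97M-V/def2-TZVP.

And what separates the two sides of the step? The calculation arrives at a -7.9 kcal/mol reaction energy in electronic energy between the separate, relaxed molecules of the two sides at B3LYP-D3(BJ)/def2-SVP in the gas phase. Beside it stands a -9.1 kcal/mol reaction energy in electronic energy between the separate, relaxed molecules of the two sides at B3LYP/def2-SVP//B3LYP-D3(BJ)/def2-SVP in the gas phase. The next level brings a -10.1 kcal/mol reaction energy in electronic energy between the separate, relaxed molecules of the two sides at M06-2X/def2-TZVP//B3LYP-D3(BJ)/def2-SVP in the gas phase. The list closes with a -8.7 kcal/mol reaction energy in electronic energy between the separate, relaxed molecules of the two sides at ωB97M-V/def2-TZVP//B3LYP-D3(BJ)/def2-SVP in the gas phase.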